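What sits on the atoms that react? The reaction as drawn is `C[C@@H:7]1[C:6](=[O:5])[CH2:1][CH:4]=[C:2]1c1cc(F)cc(F)c1>>C/[CH:7]=[C:2](\c1cc(F)cc(F)c1)[CH:4]=[CH2:1].[C-:6]#[O+:5]`. The carbonyl carbon C6 bears the oxygen O5 and stands between two saturated ring carbons. On one side lies C7, which carries a methyl group and one hydrogen. On the other side lies C1, a methylene group with two hydrogens. The ring double bond joins C4, which carries one hydrogen, to C2, and C2 carries the aryl group, a phenyl ring with two fluorine atoms. C2 is also bonded to C7, so the methyl group and the aryl group stand on neighbouring carbons. The ketone ring has five atoms.

The step drawn here, read from left to right, is a cheletropic loss of carbon monoxide from a cyclic ketone to a diene.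

Which bonds must change? Two bonds break, C7-C6 and C1-C6, and C6 leaves with O5 as `[C-]#[O+]`. C7-C2 rises to a double bond and C4-C1 rises to a double bond, while C2-C4 drops to a single bond. What remains is the open diene `[CH2:1]=[CH:4]/[C:2](=[CH:7]/C)c1cc(F)cc(F)c1`, with the methyl group on one end, a methylene end at C1 and the aryl group on C2, an inner carbon of the diene.

How much should all this cost? The forecaster reasoned that two strong carbon-carbon single bonds must stretch before the conjugation of the diene and the triple bond of carbon monoxide pay anything back. It reasoned that the methyl group on C7 would stabilise radical character at that carbon. The aryl group on C2 should extend conjugation into the double bond forming between C7 and C2. Both groups were expected to ease the climb somewhat.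

Which of the two bonds to C6 should go ahead? The forecaster expected C7-C6 to stretch ahead of C1-C6, with C1-C6 following in the same descent. The forecaster reasoned, probably mistakenly, that C7 would carry partial radical or carbanion-like character more readily because it would end up in the double bond conjugated with the aryl group; on C2, that group is placed to stabilise such character by resonance at C1, not at C7.

Where on the way should the transition state stand, and how many stages should there be? The forecaster reasoned that the gain from carbon monoxide would appear only once both bonds had stretched. The transition state should therefore be central, between ring and open diene. The whole motion should run in one continuous stage, with no pause once the first bond has broken.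

Now to the calculation. The level is B3LYP-D3(BJ)/def2-SVP in the gas phase and the energies are given in electronic energy, unless something else is named; a barrier is counted from the minimum at the reactant end of the path. By bond order is meant the Wiberg bond order in the IAO basis, by charge the IAO charge.

Where do C7-C6 and C1-C6 stand near the beginning of the stretch in which the bonds change? 3% into the stretch of the path in which the bonds change, the electronic energy at B3LYP-D3(BJ)/def2-SVP in the gas phase stands at 20.9 kcal/mol above the minimum at the reactant end of the path; C7-C6 is 1.62 Å long (bond order 0.88), C1-C6 is 1.59 Å long (0.91).

Where is the highest point of the climb? The transition state lies at 52% of the stretch of the path in which the bonds change. The two bonds to C6 are again what to look at, right beside that place. 51% into the stretch of the path in which the bonds change, the electronic energy at B3LYP-D3(BJ)/def2-SVP in the gas phase stands at 53.6 kcal/mol above the minimum at the reactant end of the path; C7-C6 is 2.09 Å long (bond order 0.43), C1-C6 is 2.12 Å long (0.41).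

How high is that climb? The calculation finds a barrier in electronic energy above the minimum at the reactant end of the path at B3LYP-D3(BJ)/def2-SVP in the gas phase that comes to 53.6 kcal/mol. Beside it stands a barrier in electronic energy above the minimum at the reactant end of the path at ωB97M-V/def2-TZVP//B3LYP-D3(BJ)/def2-SVP in the gas phase that comes to 55.6 kcal/mol. For the height, the blind forecast of 44.0 kcal/mol for the barrier in electronic energy above the minimum at the reactant end of the path at B3LYP-D3(BJ)/def2-SVP in the gas phase came out 9.6 kcal/mol too low.

Do the two bonds to C6 go one after the other? C7-C6 reaches half of its change at 47% of the stretch of the path in which the bonds change, and C1-C6 reaches half of its change at 46% of that stretch. At the transition state, C1-C6 and C7-C6 are about equally far along. Concerning the sequence, the blind forecast that C7-C6 would change before C1-C6 along the path does not hold: along the path C1-C6 and C7-C6 change together.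

And the place of the saddle point on the way from ring to diene? The forecast that the transition state would be central holds: judged by how far the bond changes have come, the transition state is central.

How many stages does the path have? The forecast that the path would run in one stage holds: the path runs in one stage.

What is left of the two bonds to C6 further on? Look at them once more on the other side of the saddle point. 74% into the stretch of the path in which the bonds change, the electronic energy at B3LYP-D3(BJ)/def2-SVP in the gas phase stands at 47.3 kcal/mol above the minimum at the reactant end of the path; C7-C6 is 2.35 Å long (bond order 0.16), C1-C6 is 2.41 Å long (0.14). At 74% of that stretch the path is not yet at its end: the energy there lies 17.7 kcal/mol above the minimum at the product end of the path. The calculation arrives at a reaction energy of 29.6 kcal/mol in electronic energy between the minima at the two ends of the path at B3LYP-D3(BJ)/def2-SVP in the gas phase.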